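`C[c:5]1[n:3][c:1](N)[n:4](C)[c:6]1C`

Student: How much does the barrier of this ring contraction move when I change the level of theory?

Tutor: Start with the bonds. C1-C5 forms and N4-C1 breaks. Those are the two changes that the drawn structures demand. The reactant `C[c:5]1[n:3][c:1](N)[n:4](C)[c:6]1C` is a five-membered ring in which C1 carries the amino group and is bonded to both ring nitrogens, N3 and N4. N4 carries a methyl group and is bonded to C6, and C6 is bonded to C5. In the product `C[C:5]1(/[C:6](C)=[N:4]/C)[N:3]=[C:1]1N` the atoms C1, N3 and C5 make up a three-membered ring, while C6 and N4 now stand outside it as a side chain on C5. At the saddle point the reacting atoms form a ring of four atoms.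

The saddle point and the minima on both sides of it were optimised at B3LYP-D3(BJ)/def2-SVP. Every other level is a single point on those geometries. That leaves the open questions. What does dropping the dispersion correction do to the barrier? What does going to each of the two levels with the other basis set do? And how high is the barrier itself?

To talk about energies we need a convention: energies are given in electronic energy at B3LYP-D3(BJ)/def2-SVP in the gas phase, unless something else is named, and a barrier is counted from the minimum at the reactant end of the path.

Take the shifts one level after another, beginning with the level whose name stands closest to the geometry's own. The calculation gives this result: set against B3LYP-D3(BJ)/def2-SVP, B3LYP/def2-SVP//B3LYP-D3(BJ)/def2-SVP moves the barrier, counted from the minimum at the reactant end of the path, by 0.0 kcal/mol, which counts as about the same, both in electronic energy in the gas phase. Next comes the first of the two remaining levels, and here, set against B3LYP-D3(BJ)/def2-SVP, M06-2X/def2-TZVP//B3LYP-D3(BJ)/def2-SVP moves the barrier, counted from the minimum at the reactant end of the path, by 0.9 kcal/mol, which counts as about the same, both in electronic energy in the gas phase. For the remaining level, set against B3LYP-D3(BJ)/def2-SVP, ωB97M-V/def2-TZVP//B3LYP-D3(BJ)/def2-SVP moves the barrier, counted from the minimum at the reactant end of the path, by 0.3 kcal/mol, which counts as about the same, both in electronic energy in the gas phase.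

Now the barriers themselves, in the same order of levels. According to the calculation, on the geometries optimised at B3LYP-D3(BJ)/def2-SVP, the saddle point's and those of the minima on both sides, the barrier in electronic energy above the minimum at the reactant end of the path in the gas phase comes to 92.5 kcal/mol at B3LYP-D3(BJ)/def2-SVP, 92.4 kcal/mol at B3LYP/def2-SVP, 93.4 kcal/mol at M06-2X/def2-TZVP and 92.8 kcal/mol at ωB97M-V/def2-TZVP.

You did not ask about the reaction energy, but it belongs beside the barrier. At the geometry's own level the calculation gives a 56.2 kcal/mol reaction energy in electronic energy between the minima at the two ends of the path at B3LYP-D3(BJ)/def2-SVP in the gas phase. The next level in our order yields a 56.0 kcal/mol reaction energy in electronic energy between the minima at the two ends of the path at B3LYP/def2-SVP//B3LYP-D3(BJ)/def2-SVP in the gas phase. Then the calculation gives a 52.4 kcal/mol reaction energy in electronic energy between the minima at the two ends of the path at M06-2X/def2-TZVP//B3LYP-D3(BJ)/def2-SVP in the gas phase. The list closes with a 52.3 kcal/mol reaction energy in electronic energy between the minima at the two ends of the path at ωB97M-V/def2-TZVP//B3LYP-D3(BJ)/def2-SVP in the gas phase.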